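`C[CH:4]=[O:8].C=[CH:3][NH:7]N`

The ring of atoms in which the bonds change is a ring of four at the saddle point, C3, N7, C4 and O8, and the reaction as drawn is `C[CH:4]=[O:8].C=[CH:3][NH:7]N>>C=[CH:3][O:8][CH:4](C)[NH:7]N`. This step is classed by the bonds that change in it: a carbon-nitrogen bond forms, a carbon-oxygen bond forms, a carbon-nitrogen bond breaks and a carbon-oxygen double bond becomes a single bond; the other members are steps that start from two molecules, taken from a public data set and computed anew, that share this pattern. The sorting looks at the changing bonds and at which of them share an atom, at nothing beyond in the molecules; the members hold up to 10 non-hydrogen atoms. One partner, `C[CH:4]=[O:8]`, is acetaldehyde. Its carbonyl carbon C4 bears a methyl group and one hydrogen, and its oxygen O8 is joined to C4 by a double bond and to nothing else. The other partner, `C=[CH:3][NH:7]N`, is a hydrazine with a vinyl group on one nitrogen. C3 is the inner carbon of that vinyl group: it bears one hydrogen, has a double bond to a terminal methylene carbon and has a single bond to N7. N7 bears one hydrogen and a further nitrogen, which ends in two hydrogens. In this step N7-C3 breaks, C4-N7 forms, O8-C3 forms and C4-O8 drops to a single bond. What is new in the product, `C=[CH:3][O:8][CH:4](C)[NH:7]N`, are the bonds C4-N7 and O8-C3: C4 is now a saturated carbon bearing O8, N7, its methyl group and its hydrogen; O8 is an ether oxygen between C4 and C3; C3 is a vinyl carbon bearing oxygen in place of nitrogen; N7 bears C4, its hydrogen and the further nitrogen. In this class two molecules meet at the saddle point; its barriers here are measured from the separated molecules, at B3LYP-D3(BJ)/def2-SVP, on that level's own geometries and harmonic frequencies, each gas ideal at 1 atm, 298.15 K. To reach a free energy of activation the electronic barrier is corrected for zero-point energy, for thermal enthalpy and, through minus the temperature times its change, for entropy. +15.1 kcal/mol: that is the correction of this step, whose barrier is 48.7 kcal/mol in electronic energy and 63.8 kcal/mol in free energy. By itself the entropy term is +14.1 kcal/mol: two molecules that moved freely are one unit at the saddle point, and that motion is now vibration. In the 120 steps counted for this class the median correction is +14.0 kcal/mol, four in five from +11.8 kcal/mol to +15.4 kcal/mol; this step's correction lies inside that range. On a further step of the class add 14.0 kcal/mol to the electronic barrier and keep a margin of 2.2 kcal/mol: that held in at least four of five counted steps. Here: 62.7 kcal/mol by the sum, 63.8 kcal/mol by the calculation: 1.1 kcal/mol apart, inside the margin.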